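Looking at `C/[N+:9]([CH2-:8])=[CH:4]\C.c1cncc(C[C:7]#[CH:3])c1>>C[N:9]1[CH2:8][C:7](Cc2cccnc2)=[CH:3][C@@H:4]1C`, the forecaster thought of a nucleophilic ylide meeting an unactivated alkyne. The step drawn here, read from left to right, is a 1,3-dipolar cycloaddition of an azomethine ylide to an alkyne. Partner A is `[CH2-:8]/[N+:9](C)=[CH:4]/C`, which bears C4, C8 and N9, and partner B is `[CH:3]#[C:7]Cc1cccnc1`, which bears C3 and C7.

Partner A is drawn with a positive nitrogen, N9, which carries a methyl group and stands double-bonded to C4. C4 carries a methyl group of its own, and the formally negative methylene carbon C8 is singly bonded to N9. Partner B holds a triple bond between C3 and C7. C3 is the terminal carbon and bears one hydrogen, while C7 bears a methylene group that links it to a pyridine ring. Two new bonds are drawn, C4-C3 and C8-C7. The product is a five-membered ring of N9, C8, C7, C3 and C4, with a double bond between C7 and C3 and a stereocentre at C4.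

The forecaster reasoned that the occupied orbital of the ylide would donate into the empty orbital of the alkyne. It reasoned that the pyridylmethyl group on C7 would exert weak inductive withdrawal through its saturated carbon and offer no conjugation. An ester or nitrile on the alkyne would have given strong acceleration, and the forecaster judged that this group would give no such help. The forecaster concluded that the barrier above the separated molecules should exceed that of activated dipolarophiles.

The two forming bonds should differ in their progress. The forecaster expected C4-C3 to be the more developed, because the terminal carbon C3 should carry the larger orbital lobe of the triple bond. C4 was thought to be the more polarizable end of the ylide. C8-C7 was expected to trail slightly, because it would involve the substituted internal carbon. The forecaster reasoned that the step should be strongly exothermic, with two sigma bonds formed from a pi bond and a dipole. The forecaster concluded that the transition state would be central.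

Which energies frame this step? What follows is electronic energy at ωB97M-V/def2-TZVP on geometries from B3LYP-D3(BJ)/def2-SVP in the gas phase, with each barrier counted from the separated molecules, wherever nothing else is named. The calculation places a -92.9 kcal/mol reaction energy in electronic energy between the separate, relaxed molecules of the two sides at ωB97M-V/def2-TZVP//B3LYP-D3(BJ)/def2-SVP in the gas phase between the two ends of the step. How high is the saddle point between them? The computed profile has a barrier of 3.4 kcal/mol in electronic energy above the complex of the two partners at ωB97M-V/def2-TZVP//B3LYP-D3(BJ)/def2-SVP in the gas phase. The same saddle point comes out with a barrier of -3.3 kcal/mol in electronic energy above the separated molecules at ωB97M-V/def2-TZVP//B3LYP-D3(BJ)/def2-SVP in the gas phase. The blind forecast of 12.0 kcal/mol for the barrier in electronic energy above the separated molecules at ωB97M-V/def2-TZVP//B3LYP-D3(BJ)/def2-SVP in the gas phase turned out 15.3 kcal/mol too high. Counted from the separated molecules this barrier is negative: the two first bind to a complex 6.7 kcal/mol below them, and the saddle point still lies below where they started.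

Where do the forming bonds stand at this saddle point? The optimised structure has C4-C3 at 2.55 Å at the transition state. The forecast of 2.28 Å for C4-C3 turned out 0.27 Å too short. The second new bond appears as C8-C7 at 2.56 Å. The forecast of 2.36 Å for C8-C7 turned out 0.20 Å too short. C4-C3 at the transition state, 2.55 Å, and C8-C7, 2.56 Å, are about the same. The ring of the product carries C4-C3 at 1.52 Å at the product end of the path and C8-C7 at 1.52 Å.

What does reaching this shape cost the two molecules? The bill is one of distortion: the electronic distortion energy of partner A at B3LYP-D3(BJ)/def2-SVP in the gas phase, 3.4 kcal/mol, is smaller than that of partner B, 5.3 kcal/mol. Set against it stands an electronic interaction energy of -14.4 kcal/mol between the two distorted partners at the transition state at B3LYP-D3(BJ)/def2-SVP in the gas phase.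

Bond orders are Wiberg bond orders in the IAO basis and charges are IAO charges, at B3LYP-D3(BJ)/def2-SVP. How far have the bonds come? The forming bonds show C4-C3 with a bond order of 0.17 at the transition state and C8-C7 with a bond order of 0.18. The bonds of the ylide and the alkyne show C4-N9 with a bond order of 1.36, C8-N9 with a bond order of 1.32 and C3-C7 with a bond order of 2.68. On average the two forming bonds stand at 16% of their change in bond order, with a synchronicity of 0.99 at the transition state. C8-C7 and C4-C3 are about equally far along at the transition state, and the path has a single stage. The blind forecast that the transition state would be central does not hold: this is an early transition state.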